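The forecaster's first thought would go to the step as drawn. The step runs from left to right: `O=C(C(F)(F)F)/[CH:1]=[CH:4]\[CH2:3][O:2][C:8]#[N:9]>>O=C(C(F)(F)F)[C@@H:1]([N:9]=[C:8]=[O:2])[CH:4]=[CH2:3]`. The step drawn here, read from left to right, is a [3,3]-sigmatropic rearrangement of an allylic cyanate or thiocyanate to an isocyanate or isothiocyanate.

In the drawn reactant, C1 bears the trifluoroacetyl group and is doubly bonded to C4. C4 is joined to the methylene carbon C3, C3 is bound to O2, and O2 carries the cyano group made of C8 and N9. The atoms C1, C4, C3, O2, C8 and N9 make up the reacting ring. N9-C1 forms and O2-C3 breaks in the same step. Across the drawn step, C3-C4 rises to a double bond, C4-C1 drops to a single bond, C8-O2 rises to a double bond, and N9-C8 drops from a triple to a double bond.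

The forecaster reasoned that nitrogen would close onto C1 as oxygen let go of C3. It reasoned that no charges would need to be created. The forecaster judged the isocyanate to be the more stable isomer, and it reasoned that the conversion would run strongly downhill. The forecaster concluded that the barrier should stay beneath what a plain ether or ester would need to cleave its carbon-oxygen bond. The trifluoroacetyl group was mistakenly thought to make C1 the electron-poor end of a conjugated enone, whereas that end is the β carbon, C4. On that mistaken premise, the nitrogen lone pair should find a receptive site at C1. That should lower the barrier relative to an unsubstituted allyl cyanate. The forecaster expected N9 to stand fairly close to C1 at the transition state. The forecaster mistook the allylic methylene from which O2 would depart for an unactivated one, and so reasoned that O2-C3 should be only partly stretched. The forecaster expected O2-C3 to be the shorter of the two distances. The forecaster expected a central transition state about midway along the path.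

Now to the calculation. The setting, unless another is named: electronic energy, PBE0-D3(BJ)/def2-TZVP//B3LYP-D3(BJ)/def2-SVP, the gas phase, with a barrier measured from the minimum at the reactant end of the path. At the transition state the reacting atoms form a ring of six atoms in the s-cis form: the non-reacting carbonyl group on C1 has its oxygen on the same side of its bond to C1 as the double bond C4-C1. This saddle point has a single imaginary frequency of 298i cm-1.

Between the two ends, the step carries a -23.9 kcal/mol reaction energy between the minima at the two ends of the path, in electronic energy at PBE0-D3(BJ)/def2-TZVP//B3LYP-D3(BJ)/def2-SVP in the gas phase. The climb to the saddle point is a barrier that comes to 19.5 kcal/mol above the minimum at the reactant end of the path, in electronic energy at PBE0-D3(BJ)/def2-TZVP//B3LYP-D3(BJ)/def2-SVP in the gas phase. The blind forecast of 19.0 kcal/mol for the barrier in electronic energy above the minimum at the reactant end of the path at PBE0-D3(BJ)/def2-TZVP//B3LYP-D3(BJ)/def2-SVP in the gas phase lies 0.5 kcal/mol under the calculated value and counts as a hit.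

The geometry comes next. The forming bond appears in the optimised structure with N9-C1 at 2.39 Å at the transition state. The forecast of 2.05 Å for N9-C1 is 0.34 Å shorter than the calculated value. In the product the same bond stands as N9-C1 at 1.43 Å at the product end of the path. The breaking bond starts with O2-C3 at 1.45 Å at the reactant end of the path, and the saddle point has O2-C3 at 2.04 Å at the transition state. The forecast of 1.95 Å for O2-C3 is 0.09 Å shorter than the calculated value and counts as a hit.

The bond orders are of Wiberg's kind, in the IAO basis and the charges are IAO charges, at B3LYP-D3(BJ)/def2-SVP. The calculation assigns a bond order of 0.17 for N9-C1 at the transition state and a bond order of 0.35 for O2-C3. The cyano end carries a bond order of 2.32 for N9-C8, and next to it lies a bond order of 1.56 for C8-O2. The three-carbon chain has a bond order of 1.39 for C3-C4 and a bond order of 1.53 for C4-C1.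

Both bonds take part in the motion across the saddle point: N9-C1 makes up 38% of the stretching of the two forming and breaking bonds in the imaginary mode, while O2-C3 makes up 62% of the stretching of the two forming and breaking bonds in the imaginary mode. Along the path the bonds change in one stage. As for the sequence, along the path N9-C1 lags behind O2-C3. For the pair, the computed structure has a synchronicity of 0.44 at the transition state. Counted bond by bond, N9-C1 has made 17% of its change in bond order at the transition state, and O2-C3 has made 61% of its change in bond order. At the transition state, O2-C3 is further along than N9-C1. The two forming and breaking bonds have made 39% of their change in bond order on average at the transition state. On where the saddle point lies along the path, the blind forecast that the transition state would be central does not hold: this is an early transition state.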